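`CC(=O)[N-:8][N+:4](C)=[CH2:2].N#CC[CH:9]=[CH2:5]`

Start with the bonds at stake, C2-C9, N8-C5, C2-N4 and C9-C5, and read them off the reaction as drawn: `CC(=O)[N-:8][N+:4](C)=[CH2:2].N#CC[CH:9]=[CH2:5]>>CC(=O)[N:8]1[N:4](C)[CH2:2][C@@H:9](CC#N)[CH2:5]1`. As drawn, from left to right, this step is a 1,3-dipolar cycloaddition of an azomethine imine to an alkene.

Now take the two molecules in turn. What is the azomethine imine `[CH2:2]=[N+:4](C)[N-:8]C(C)=O`? Go through it atom by atom. N8 carries the formal negative charge and an acetyl group. N4, bonded to N8, carries the formal positive charge and a methyl group, and it is doubly bonded to C2. C2 is a methylene end with two hydrogens and no other group. And the alkene `[CH2:5]=[CH:9]CC#N`? Its double bond runs between C9 and C5. C5 is a bare methylene end. C9 has one hydrogen and a cyanomethyl group, so the cyano group stands one carbon away from the reacting atom.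

Which atoms have to meet? Two bonds form. C2-C9 is one new bond, joining the methylene end of the azomethine imine to the substituted carbon of the alkene. N8-C5 is the other new bond, joining the acetyl-bearing nitrogen to the bare methylene end of the alkene. Does anything break outright? Nothing does. C2-N4 drops to a single bond, and C9-C5 drops to a single bond. N8 and N4 stay joined throughout.

What do you get at the end of all this? The product `CC(=O)[N:8]1[CH2:5][C@H:9](CC#N)[CH2:2][N:4]1C` is a five-membered ring with two neighbouring nitrogens and no formal charges. Walk round it: N8, N4, C2, C9, C5, and back to N8. The acetyl group stays on N8, the methyl group stays on N4, and the cyanomethyl group stays on C9, which is now a stereocentre, drawn with one configuration. C2 and C5 are now methylene groups of the ring. The cyano group keeps its triple bond on both sides of the arrow.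

The saddle point of this step has the endo shape, and the path was followed from it down to both ends. Where on that path does the saddle point stand?

At B3LYP-D3(BJ)/def2-SVP in the gas phase: electronic energies, counted from the complex of the two partners; a bond's progress is the share made of its change in Wiberg bond order between the path's two ends. 9.1 kcal/mol up to the saddle point, -38.4 kcal/mol from end to end of the path. The saddle point in numbers: C2-C9 2.25 Å (bond order 0.35) and N8-C5 2.20 Å (bond order 0.33). 33%: so far, on the mean, the two forming bonds have come at the saddle point; over 120 steps of the class, computed alike, the median is 31%, and the middle eight tenths run from 27% to 34%: this step lies at the upper edge of that span, within a point of its end. Of these steps the half with a reaction energy of -37.5 kcal/mol or under has its saddle points at a median of 31%, the other half at 32%: within a point of each other: in this class the two halves do not part; this step is of the more downhill half. Three classes computed alike, in the order of their median reaction energies, each with that median and with the median of how far the bonds have come at its saddle points: this step's own class, 120 steps: -37.5 kcal/mol, 31%; 209 steps of the kind a four-electron ring opening of a 2H-oxete: -27.6 kcal/mol, 48%; 45 steps of the kind a loss of dihydrogen from a cyclohexa-1,4-diene to an arene: -3.4 kcal/mol, 47%. Within 4 points of the median of this step's class: there lie eight of ten or more of its steps, and so much a next step of the class has to allow for.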